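In `C=[C:9](C)[C:3](=O)/[C:8](N)=[N:4]/C>>C=[C:9](C)[C:8]1(N)[N:4](C)[C:3]1=O`, C8-C9 and C3-N4 have to be made and C3-C9 has to be broken. The bonds that change in this step: a carbon-carbon bond forms, a carbon-nitrogen bond forms, a carbon-carbon bond breaks and a carbon-nitrogen double bond becomes a single bond; the members of its class, steps that start from one molecule, drawn from a public data set and recomputed here, share this pattern. The class takes in which changing bonds share an atom and leaves out all else in a structure; in size the members go up to 10 non-hydrogen atoms.

What is the starting molecule? It is an open chain that holds a ketone and an amidine. The carbonyl carbon C3 stands between C9 and C8. C9 is an alkene carbon and carries a methylene end and a methyl group. C8 carries an amino group and is double-bonded to N4, and N4 carries a methyl group.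

Where does each reacting atom find a new partner? C9 passes from the carbonyl carbon to the amidine carbon. The nitrogen N4 takes up the carbonyl carbon as a partner, and C8-N4 drops to a single bond.

What shape do the reacting atoms take on the way? At the saddle point C3, C8, C9 and N4 form a ring of four atoms.

What is new in the product? It holds a three-membered ring, an aziridinone, closed by the nitrogen and the two carbons C3 and C8. C8 now bears the amino group and C9 beside its two ring bonds, and the ring nitrogen N4 bears the methyl group.

Electronic energies in the gas phase, barriers from the minimum at the reactant end of the path; both levels on geometries from B3LYP-D3(BJ)/def2-SVP.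

97.3 kcal/mol at B3LYP-D3(BJ)/def2-SVP, 98.8 kcal/mol at ωB97M-V/def2-TZVP: this step's barrier moves by +1.5 kcal/mol between the two. Of its class 101 steps are computed alike: for them that move has a median of -0.3 kcal/mol, and eight of ten lie between -3.8 kcal/mol and +4.2 kcal/mol: this step lies inside that span. A small median move, -0.3 kcal/mol: the allowance is what to mind; for a next step of this class computed alike, add the class's median to its barrier at B3LYP-D3(BJ)/def2-SVP and allow 4.5 kcal/mol either way for the barrier at ωB97M-V/def2-TZVP: of the steps counted, eight of ten or more bear that out. With nothing added this step's barriers at B3LYP-D3(BJ)/def2-SVP and at ωB97M-V/def2-TZVP lie 1.5 kcal/mol apart; the sum with the median, 97.0 kcal/mol, is 1.8 kcal/mol off, within the allowance; on this step the median added makes the miss larger, not smaller. This step is itself among the 101 steps counted.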